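`CC[n:1]1[n:2][c:7](-c2cc(F)cc(F)c2)[o:3][c:4]1=O`

Two bonds have to be broken, C7-O3 and N1-C4, and no bond has to be made: `CC[n:1]1[n:2][c:7](-c2cc(F)cc(F)c2)[o:3][c:4]1=O>>CC[N-:1][N+:2]#[C:7]c1cc(F)cc(F)c1.O=[C:4]=[O:3]`. The step drawn here, read from left to right, is a loss of carbon dioxide from a 1,3,4-oxadiazol-2(3H)-one to a nitrile imine. The reactant is a neutral five-membered ring in which N1 is bonded to N2 and C4, C7 is bonded to N2 and O3, and O3 links C7 to C4. C4 is a carbonyl carbon, bearing an exocyclic oxygen atom. An ethyl group stands on N1, and N2 bears no substituent. C7 carries a difluorophenyl group, whose two fluorine atoms stand meta to the carbon bonded to C7. Cleaving C7-O3 and N1-C4 splits the ring into two fragments. One is carbon dioxide, in which C4 holds O3 and the exocyclic oxygen atom, each by a double bond; C4-O3 gains double-bond character. The other fragment is the nitrile imine, an open chain running from the ethyl group through N1 and N2 to C7 and on to the difluorophenyl group. In this chain C7-N2 is drawn as a triple bond, N2 carries a formal positive charge and N1 a formal negative charge, and the molecule as a whole is neutral. Barriers are told in electronic energy, at B3LYP-D3(BJ)/def2-SVP; the structures are the gas-phase ones throughout, and a solvent model is laid on them in single-point calculations; a barrier is counted from the reactant at its lowest located minimum. For this step a barrier of 52.4 kcal/mol in a conductor-like polarizable continuum model of acetonitrile stands beside one of 53.0 kcal/mol in the SMD (solvation model based on density) continuum model of acetonitrile: a change of +0.6 kcal/mol. With 111 steps of this class counted, this change of model moves the barrier by +0.5 kcal/mol in the median; +0.2 kcal/mol to +0.8 kcal/mol covers eight of ten steps; this step belongs to those counted and lies within that span. Where a further step of this class comes in, to get the barrier in the SMD model of acetonitrile, add 0.5 kcal/mol to the one in the conductor-like model of acetonitrile, the margin being 0.3 kcal/mol, the farthest that the span runs from its median; the margin is on the shift alone, not on how true either model is; at 0.3 kcal/mol the margin is over half of the median's 0.5 kcal/mol: the rule says which way the barrier shifts rather than how far. Carried out on this step, the rule gives 52.4 kcal/mol plus 0.5 kcal/mol, that is 52.9 kcal/mol; the calculation in the SMD model of acetonitrile gives 53.0 kcal/mol; the gap, 0.1 kcal/mol, lies inside the margin; the barrier in the conductor-like model of acetonitrile, left as it is, lies 0.6 kcal/mol from the value computed in the SMD model of acetonitrile.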